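Look at what sits on the reacting atoms in `O=C1CC[N+:7](=[CH2:1])[N-:6]1.C/[CH:4]=[CH:2]\CC#N>>C[C@@H:4]1[CH2:1][N:7]2CCC(=O)[N:6]2[C@@H:2]1CC#N`. On the left, C1 is a methylene end, double-bonded to the positively charged N7, and N7 is joined to N6, which carries the negative charge and stands next to a carbonyl carbon. Those two nitrogens belong to a five-membered ring. On the right, the alkene has a methyl group on C4 and a cyanomethyl group on C2, and the two groups are drawn cis.

Two bonds must form: C1-C4 and N6-C2. C1-N7 drops to a single bond, and C4-C2 drops to a single bond as well. For anyone making this compound, the drawing gives the connectivity straight away: the carbon with the methyl group ends up bonded to C1, and the carbon with the cyanomethyl group ends up bonded to N6. The product has a new five-membered ring, which shares N6 and N7 with the old one. As drawn, from left to right, this step is a 1,3-dipolar cycloaddition of an azomethine imine to an alkene.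

The calculation has an exo saddle point for this step. That saddle point and the minima on both sides were optimised at B3LYP-D3(BJ)/def2-SVP in gas phase, and each other level here is a single point on those geometries. A barrier on a page always belongs to some level, so how high is this one at each of the three, and how far apart do the numbers lie?

Energies are given in electronic energy at B3LYP-D3(BJ)/def2-SVP in the gas phase and a barrier is counted from the separated molecules, unless something else is named. The geometry's own level gives a 2.2 kcal/mol barrier in electronic energy above the separated molecules at B3LYP-D3(BJ)/def2-SVP in the gas phase. The first single point comes to a 5.1 kcal/mol barrier in electronic energy above the separated molecules at M06-2X/6-311+G(d,p)//B3LYP-D3(BJ)/def2-SVP in the gas phase. The second single point comes to a 9.0 kcal/mol barrier in electronic energy above the separated molecules at ωB97X-D/def2-TZVP//B3LYP-D3(BJ)/def2-SVP in the gas phase.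

Now the other end of the path: what does the whole step give back once the new ring is closed? The geometry's own level has a reaction energy of -45.1 kcal/mol in electronic energy between the separate, relaxed molecules of the two sides at B3LYP-D3(BJ)/def2-SVP in the gas phase. The first single point has a reaction energy of -47.6 kcal/mol in electronic energy between the separate, relaxed molecules of the two sides at M06-2X/6-311+G(d,p)//B3LYP-D3(BJ)/def2-SVP in the gas phase. The second single point has a reaction energy of -45.5 kcal/mol in electronic energy between the separate, relaxed molecules of the two sides at ωB97X-D/def2-TZVP//B3LYP-D3(BJ)/def2-SVP in the gas phase.

Back to the barrier, with each single point set against the geometry's own level, in the same order. From B3LYP-D3(BJ)/def2-SVP to M06-2X/6-311+G(d,p)//B3LYP-D3(BJ)/def2-SVP the barrier, counted from the separated molecules, rises by 2.9 kcal/mol; both barriers are in electronic energy in the gas phase. From B3LYP-D3(BJ)/def2-SVP to ωB97X-D/def2-TZVP//B3LYP-D3(BJ)/def2-SVP the barrier, counted from the separated molecules, rises by 6.8 kcal/mol; both barriers are in electronic energy in the gas phase.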